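The forecaster could see the drawn structures and what was asked of it. The numbers of the calculation stayed hidden from it. The step on the table is `N(C(=O)C)[C@@H]1[CH:3]=[CH:8][C:1](O[C@H]1[C@H](O)[C@@H](CO)O)SCC.c1c(S(=O)([CH:7]=[CH2:5])=O)cccc1>>O[C@H](CO)[C@@H](O)[C@H]1[C@@H]([CH:3]=[CH:8][C@:1](SCC)([CH2:5][CH:7]S(c2ccccc2)(=O)=O)O1)NC(=O)C`.

What happens here is an attack of a carbon radical on an alkene that carries an acceptor group.

What can be read off the drawing? The substrate carries a six-membered ring with one oxygen. Its ring atom C1 bears the ethylthio group and is bonded to the ring oxygen and to C8. C8 and C3 are joined by a double bond as drawn. The phenyl vinyl sulfone has its sulfonyl group on C7, and C5 is the methylene end. One bond forms, C1-C5, and C5-C7 turns into a single bond. In the product, C7 bears the sulfonyl group and the unpaired electron.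

How high should the barrier be? The forecaster reasoned that the radical at C1 was heavily stabilised by the ring oxygen, the thioether sulfur and the C3-C8 double bond. It reasoned that this electron-rich centre would be a good polar match for the acceptor alkene, and that this match would lower the barrier. The forecaster argued that the same stabilisation would be lost on addition. It expected the sulfonyl group to stabilise the new radical only modestly. It also expected the ethylthio group and the ring substituents to hinder the approach to C1. The forecaster concluded that the barrier would be clearly higher than for a simple alkyl radical.

How long should the forming bond be at the saddle point? The forecaster expected an early transition state. It reasoned that the low driving force would shift this somewhat toward the product. It expected the same hindrance at C1 to keep the partners apart. The forecaster concluded that these two influences would give one definite length for C1-C5.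

How high is the climb in the calculation? For the energies, gas-phase electronic energy is meant, measured from the two partners' complex. Both energies and geometries come from OrbMol v2, a neural network potential. The step has a barrier of 17.0 kcal/mol. The blind forecast of 12.0 kcal/mol for the barrier came out 5.0 kcal/mol too low. Next comes a reaction energy that comes to 0.1 kcal/mol from one end of the path to the other. Only one starting arrangement and conformer of the partners was followed.

What do the bonds of the two partners look like? The alkene of the sulfone shows C5-C7 of length 1.32 Å at the start of the path, then a C5-C7 distance of 1.37 Å at the saddle point and a C5-C7 distance of 1.48 Å at the end of the path. The ring bond beside the radical centre shows a C1-C8 length of 1.39 Å in the path's first minimum, then a C1-C8 distance of 1.45 Å at the transition state and a C1-C8 distance of 1.50 Å at the path's end. Its neighbour in the ring shows C8-C3 measuring 1.37 Å at the reactant end, then a C8-C3 distance of 1.33 Å at the saddle point and a C8-C3 distance of 1.32 Å at the end of the path.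

That leaves the new bond. The product has C1-C5 at 1.57 Å at the product end. Against that stands a C1-C5 distance of 2.12 Å in the transition structure. The guess of 2.27 Å for C1-C5 ended up 0.15 Å too long. The potential stands in for ωB97M-V in def2-TZVPD. A hydrogen bond that is not drawn joins a hydrogen on nitrogen of the substrate to a sulfonyl oxygen of the phenyl vinyl sulfone at the transition state.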